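Let us start at the board with the molecule itself, `C[S@@:7](=[O:9])[C:1]1(C)CC[CH2:8]1`. C1 sits in a four-membered carbon ring. Besides its two ring neighbours it bears two groups: a methyl group and the sulfur S7. S7 carries the oxygen O9 and a methyl group of its own. One ring neighbour of C1 is the methylene carbon C8, with its hydrogen H8. The drawing for the rival path, `C[S@:7](=[O:9])[C:1]1([CH3:5])CCC1`, has the same connections (it is the mirror image of the first, but either enantiomer can take either path), and there the methyl group on C1 is C5, with its hydrogen H5.

That gives us a fork. The methylene hydrogen path, `C[S@@:7](=[O:9])[C:1]1(C)CC[CH2:8]1>>C[S:7][OH:9].C[C:1]1=[CH:8]CC1`, moves H8 from C8 to O9 and breaks C1-S7. The methyl hydrogen path, `C[S@:7](=[O:9])[C:1]1([CH3:5])CCC1>>C[S:7][OH:9].C1C[C:1](=[CH2:5])C1`, moves H5 from C5 to O9 and breaks C1-S7 as well. On each path one bond forms and two break. Each path gives the sulfur product `CSO`. The alkenes differ: `C[C:1]1=[CH:8]CC1` has its double bond inside the four-membered ring, between C1 and C8, and `[CH2:5]=[C:1]1CCC1` has it outside the ring, between C1 and C5.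

Now let us hear how a forecaster read this fork from the structures alone. The forecaster reasoned that the methyl group would rotate freely and would always be able to offer a hydrogen to the oxygen at essentially no cost. The forecaster argued that the methylene path would force two planar carbons into the four-membered ring. That penalty should be felt at the transition state, with the leaving sulfur still partly attached. The forecaster judged that this penalty would outweigh the greater substitution of the ring alkene. The forecaster expected that the methyl hydrogen path would have the lower barrier.

The setting, unless another is named: electronic energy, ωB97M-V/def2-TZVP//B3LYP-D3(BJ)/def2-SVP, the gas phase, with a barrier measured from the reactant at its lowest located minimum. The blind forecast that the methyl hydrogen path would have the lower barrier does not hold: the barrier in electronic energy above the reactant at its lowest located minimum at ωB97M-V/def2-TZVP//B3LYP-D3(BJ)/def2-SVP in the gas phase on the methylene hydrogen path, 39.7 kcal/mol, and that on the methyl hydrogen path, 38.8 kcal/mol, are about the same.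

For what comes next, charges are IAO charges and bond orders are Wiberg bond orders in the IAO basis, at B3LYP-D3(BJ)/def2-SVP. Let us walk to the geometry where H8 is in transit between C8 and O9. The optimised structure has lengths of 1.28 Å for H8-O9 and 1.33 Å for H8-C8 and 2.50 Å for C1-S7 at the transition state of the methylene hydrogen path. We also note H8 with a charge of 0.23 e and C8 with a charge of -0.29 e. H8-C8 and H8-O9 are about equally far along at the transition state of the methylene hydrogen path.

Now we repeat the walk with H5, on its way from C5 to O9. Here the optimised structure has lengths of 1.30 Å for H5-O9 and 1.32 Å for H5-C5 and 2.52 Å for C1-S7 at the transition state of the methyl hydrogen path. Beside these lengths we write H5 with a charge of 0.23 e and C5 with a charge of -0.44 e. At the transition state of the methyl hydrogen path, H5-C5 and H5-O9 are about equally far along. Placing both saddle points along their paths, the transition state is central in both paths.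

Where does that leave the two barriers? The barrier in electronic energy above the reactant at its lowest located minimum at ωB97M-V/def2-TZVP//B3LYP-D3(BJ)/def2-SVP in the gas phase of the methyl hydrogen path and that of the methylene hydrogen path lie 0.9 kcal/mol apart, which counts as about the same. The methyl hydrogen path and the methylene hydrogen path lie too close to name a winner.

What about the atoms that both paths share? The two paths are about the same in the C1-S7 distance, the charge on C1, the charge on S7 and the charge on O9, all at the transition state.

We turn to the two ends of the reaction, reactant and separated products. The reaction energy in electronic energy between the separate, relaxed molecules of the two sides at ωB97M-V/def2-TZVP//B3LYP-D3(BJ)/def2-SVP in the gas phase on the methylene hydrogen path, 23.1 kcal/mol, and that on the methyl hydrogen path, 23.3 kcal/mol, are about the same.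

One last line for the board gives the barriers at the level of the geometries. The barrier in electronic energy above the reactant at its lowest located minimum at B3LYP-D3(BJ)/def2-SVP in the gas phase on the methylene hydrogen path, 26.8 kcal/mol, and that on the methyl hydrogen path, 26.7 kcal/mol, are about the same.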